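`O=[N+]([O-])c1ccc(-[c:3]2[o:1][c:9](=O)[s:7][n:2]2)o1>>O=[C:9]=[O:1].O=[N+]([O-])c1ccc([C:3]#[N+:2][S-:7])o1`

`O=[c:9]1[o:1][c:3](-c2ccc(-c3cc(F)cc(F)c3)o2)[n:2][s:7]1>>O=[C:9]=[O:1].Fc1cc(F)cc(-c2ccc([C:3]#[N+:2][S-:7])o2)c1`

Each of the two reactions drawn here, read from left to right, is a loss of carbon dioxide from a 1,3,4-oxathiazol-2-one to a nitrile sulfide.

The two structures differ in one group: the nitro member carries a nitro group at the position where the 3,5-difluorophenyl member carries a 3,5-difluorophenyl ring. In both members this group stands on a furan ring, on one of the two carbons next to the furan oxygen. The other carbon next to that oxygen is bonded to the reacting ring. The changed group thus sits further off: it stands on no atom that loses a bond and on no neighbour of such an atom.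

The reacting ring has five atoms, in the order C3, O1, C9, S7, N2. C3 bears the furan, and C9 bears a carbonyl oxygen outside the ring. In both members, two bonds break, C3-O1 and S7-C9, and no new bond forms. The ring opens into two fragments. C9 leaves with O1 and the carbonyl oxygen as carbon dioxide, in which C9-O1 is drawn as a double bond. The second product is the nitrile sulfide, a chain of C3, N2 and S7 on the furan, with C3-N2 drawn as a triple bond, a formal positive charge on N2 and a formal negative charge on S7. N2 and S7 remain bonded, and the furan keeps its group.

One set of geometries, from B3LYP-D3(BJ)/def2-SVP, serves both levels; no lower barrier is named where the two lie within 1.0 kcal/mol; either member's barrier starts from the reactant at its lowest located minimum; the numbers compared are electronic energies in the gas phase.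

The nitro member's barrier stands at 44.3 kcal/mol and the 3,5-difluorophenyl member's at 42.8 kcal/mol at M06-2X/def2-TZVP; between the two lies a gap of 1.5 kcal/mol, the 3,5-difluorophenyl member being the lower.

The barriers at ωB97M-V/def2-TZVP are 45.5 kcal/mol for the nitro member and 43.9 kcal/mol for the 3,5-difluorophenyl member; between the two lies a gap of 1.6 kcal/mol, the 3,5-difluorophenyl member being the lower.

The nitro member's barrier moves by +1.2 kcal/mol from M06-2X/def2-TZVP to ωB97M-V/def2-TZVP, the 3,5-difluorophenyl member's by +1.1 kcal/mol; the gap between the two, counted as the 3,5-difluorophenyl member's barrier less the nitro member's, changes from -1.5 kcal/mol to -1.6 kcal/mol, by 0.1 kcal/mol.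

Taking the counted pairs of the class together, 189 pairs of 157 reactions, barriers move by 1.1 kcal/mol in the median, gaps by 0.1 kcal/mol, each taken without its sign; in eight of ten pairs the gap moves by 0.3 kcal/mol at most; among the 97 pairs with a called gap at M06-2X/def2-TZVP the order is the same at ωB97M-V/def2-TZVP for 96, the other way round for none and too close to call for 1; the count takes in this pair too.

With a further pair of the class in view, the gap at M06-2X/def2-TZVP stands for the gap at ωB97M-V/def2-TZVP, give or take 0.3 kcal/mol in eight cases of ten; against a gap's 0.1 kcal/mol, a barrier's own median move is 1.1 kcal/mol: twice as much or more; none of these numbers says how accurate either level is.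

The gap of this pair moves by 0.1 kcal/mol, which lies within the 0.3 kcal/mol that covers eight cases of ten; and the order stands: the lower barrier is the 3,5-difluorophenyl member's at M06-2X/def2-TZVP and at ωB97M-V/def2-TZVP.

How often such an estimate holds was counted on some computed cases of the class; for further cases it may hold less often.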